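Structures first. The member with the group is `O=S(=O)(c1ccccc1)/[CH:1]=[CH:3]/[CH:7]=[CH2:5].FC[CH:6]=[O:9]>>O=S(=O)(c1ccccc1)[C@H:1]1[CH:3]=[CH:7][CH2:5][C@@H:6](CF)[O:9]1`, and the hydrogen member is `[CH2:5]=[CH:7][CH:3]=[CH2:1].FC[CH:6]=[O:9]>>FC[C@@H:6]1[CH2:5][CH:7]=[CH:3][CH2:1][O:9]1`. Both use the fluoromethyl aldehyde `[O:9]=[CH:6]CF`, and in both two bonds form, C5-C6 and C1-O9. The one change is at C1. In `[CH2:5]=[CH:7]/[CH:3]=[CH:1]/S(=O)(=O)c1ccccc1` that end carbon carries the phenylsulfonyl group, where `[CH2:5]=[CH:7][CH:3]=[CH2:1]` has a hydrogen. C1 is a reacting atom: the group sits directly on an atom that gains a bond, the one to O9. C5 is a methylene end in both members.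

From these structures the forecaster reasoned that the aldehyde would be the electron-poor partner. It reasoned that the barrier should depend on how readily the diene gives up electrons. The sulfonyl group was thought to weaken that donating ability across the whole diene. The forecaster expected the group to destabilize cationic character at C1 as well. The forecaster judged this a mismatch between two electron-poor partners. The forecaster expected the hydrogen member to have the lower barrier and it guessed a figure for the gap.

Energies are given in electronic energy at ωB97M-V/def2-TZVP//B3LYP-D3(BJ)/def2-SVP in the gas phase and a barrier is counted from the separated molecules, unless something else is named. The blind forecast that the hydrogen member would have the lower barrier holds: the barrier in electronic energy above the separated molecules at ωB97M-V/def2-TZVP//B3LYP-D3(BJ)/def2-SVP in the gas phase for the phenylsulfonyl member, 23.9 kcal/mol, is higher than that for the hydrogen member, 22.3 kcal/mol. With the group on C1, the barrier in electronic energy above the separated molecules at ωB97M-V/def2-TZVP//B3LYP-D3(BJ)/def2-SVP in the gas phase of the phenylsulfonyl member lies 1.6 kcal/mol above that of the hydrogen member. The blind forecast of 3.0 kcal/mol for the gap by which the hydrogen member would lie below the other, both barriers taken in electronic energy above the separated molecules at ωB97M-V/def2-TZVP//B3LYP-D3(BJ)/def2-SVP in the gas phase, came out 1.4 kcal/mol too large, which counts as a hit.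

Now the transition states. Each has a ring of six reacting atoms, endo in both members. The bond orders are of Wiberg's kind, in the IAO basis, at B3LYP-D3(BJ)/def2-SVP. The group stands on C1. The next bond to ask about is C1-O9. The two members are about the same in the C1-O9 distance and the mean share of their change in bond order that the two forming bonds have made, all at the transition state. Then comes C5-C6, at the other end of the diene. C5-C6 at the transition state of the hydrogen member, 2.03 Å, is longer than that bond at the transition state of the phenylsulfonyl member, 1.97 Å. Now the two forming bonds within one member. C5-C6 is further along than C1-O9 at the transition state of the phenylsulfonyl member. How evenly do the two forming bonds change? The synchronicity at the transition state of the hydrogen member, 0.86, is larger than that at the transition state of the phenylsulfonyl member, 0.79. And where on the path does the saddle point sit? The transition state is central in both members.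

The step ends at `O=S(=O)(c1ccccc1)[C@H:1]1[CH:3]=[CH:7][CH2:5][C@@H:6](CF)[O:9]1` and `FC[C@@H:6]1[CH2:5][CH:7]=[CH:3][CH2:1][O:9]1`, each a six-membered ring holding O9. The reaction energy in electronic energy between the separate, relaxed molecules of the two sides at ωB97M-V/def2-TZVP//B3LYP-D3(BJ)/def2-SVP in the gas phase for the hydrogen member, -29.8 kcal/mol, and that for the phenylsulfonyl member, -29.8 kcal/mol, are about the same. One last pair of barriers to keep in mind. The barrier in electronic energy above the separated molecules at B3LYP-D3(BJ)/def2-SVP in the gas phase for the hydrogen member, 16.4 kcal/mol, and that for the phenylsulfonyl member, 16.5 kcal/mol, are about the same.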